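Student: How do these two molecules join, and where along the way does each bond change?

Tutor: Start with what the drawing shows, group by group: `FC(F)[C:8]#[N+:5][S-:3].CO[C:4]1=[CH:6]CCC1=O>>CO[C@@:4]12C(=O)CC[C@@H:6]1[C:8](C(F)F)=[N:5][S:3]2`. On the left stands `FC(F)[C:8]#[N+:5][S-:3]`. Its C8 carries the difluoromethyl group and is triply bonded to N5. N5 bears the formal positive charge, and S3, bonded to N5, bears the formal negative charge. The partner is `CO[C:4]1=[CH:6]CCC1=O`, a five-membered ring with a ketone. In that ring C4 carries the methoxy group and is bonded to the ketone carbon. C6 is double-bonded to C4, carries one hydrogen and is bonded to a ring methylene carbon.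

The right side is `CO[C@:4]12[S:3][N:5]=[C:8](C(F)F)[C@H:6]1CCC2=O`. There C8 still holds the difluoromethyl group, and C4 still holds the methoxy group and its bond to the ketone carbon. C4 is now bonded to S3 as well, and C6 to C8. N5 stands between C8 and S3 on both sides of the arrow.

Now compare the two sides. Two new bonds form, C8-C6 and S3-C4. The labels pair the ends: C8 meets C6, and S3 meets C4, the carbon with the methoxy group. C6-C4 drops to a single bond, and C8-N5 is drawn as a double bond on the right. S3, N5, C8, C6 and C4 therefore end up in one new ring.

The step drawn here, read from left to right, is a 1,3-dipolar cycloaddition of a nitrile sulfide to an alkene.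

Two conventions apply from here on. What follows is electronic energy at B3LYP-D3(BJ)/def2-SVP in the gas phase wherever nothing else is named, with each barrier counted from the complex of the two partners. Bond orders are Wiberg bond orders in the IAO basis.

Where on the path does the transition state lie? The transition state comes at 14% of the stretch of the path in which the bonds change. Judged by how far the bond changes have come, the transition state is early. At that spot, look at C8 and C6, and at S3 and C4: at 14% of the stretch of the path in which the bonds change the electronic energy at B3LYP-D3(BJ)/def2-SVP in the gas phase is 3.1 kcal/mol above the complex of the two partners, with C8-C6 at 2.27 Å (bond order 0.23), S3-C4 at 3.26 Å (0.09). The calculation finds a barrier in electronic energy above the complex of the two partners at B3LYP-D3(BJ)/def2-SVP in the gas phase that comes to 3.1 kcal/mol. Beside it stands a barrier in electronic energy above the complex of the two partners at ωB97M-V/def2-TZVP//B3LYP-D3(BJ)/def2-SVP in the gas phase that comes to 7.0 kcal/mol.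

Do the two new bonds change together or one after the other? Along the path S3-C4 lags behind C8-C6. Along the path the bonds change in one stage. C8-C6 is half changed at 26% of the stretch of the path in which the bonds change, and S3-C4 is half changed at 65% of that stretch.

Now look once more at C8, C6, S3 and C4: at 99% of the stretch of the path in which the bonds change the electronic energy at B3LYP-D3(BJ)/def2-SVP in the gas phase is 36.2 kcal/mol below the complex of the two partners, with C8-C6 at 1.51 Å (bond order 0.98), S3-C4 at 2.07 Å (0.77). The point at 99% of that stretch is not the path's end: its energy stands 2.4 kcal/mol above the minimum at the product end of the path. The step as a whole comes with a -38.6 kcal/mol reaction energy in electronic energy between the minima at the two ends of the path at B3LYP-D3(BJ)/def2-SVP in the gas phase. This step's reaction energy is better taken from ωB97M-V/def2-TZVP, which on the same geometries gives -49.6 kcal/mol.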